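Notes to self on this step. Begin with what the forecaster could see: the structures, the bonds that change, the level and the medium. It could see no number from the calculation, so energies, lengths and the look of the saddle point were all closed to it.

The step as drawn: `N[C:3](N)([N:6]=O)[CH2:8][NH2:4]>>N[C:3](N)=[CH2:8].O=[N:6][NH2:4]`.

Reading the structures: C3 carries two amino groups and the nitroso group, attached through N6, and the neighbouring carbon C8 carries the amino group with N4. N4-N6 forms, C3-N6 and C8-N4 break, and C3-C8 gains double-bond character. The reacting atoms N4, C8, C3 and N6 make a ring of four atoms at the transition state.

The forecaster reasoned that a four-membered cyclic array should be electronically unfavourable. The two amino groups on C3 were expected to ease the climb, by supporting the new double bond and by weakening C3-N6 from the outset. The forecaster judged that N4 should act as a good nucleophile toward N6 as a good electrophile. The forecaster argued that cleavage of C8-N4 should be the costliest part, since it expected a strong single bond to a saturated carbon. From that balance the forecaster inferred a value for the barrier. Both breaking bonds were expected to be stretched but unbroken at the saddle point, and C3-N6, the more activated one, should be slightly longer than C8-N4. The whole arrangement should sit roughly midway between reactant and products.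

Now the calculation. The path runs in one stage, and its saddle point carries a single imaginary frequency of 639i cm-1.

On to energies: unless something else is named, an energy here is an electronic energy at ωB97M-V/def2-TZVP on geometries from B3LYP-D3(BJ)/def2-SVP in the gas phase, and a barrier is counted from the minimum at the reactant end of the path. The two ends of the path are separated by a reaction energy of 2.2 kcal/mol in electronic energy between the minima at the two ends of the path at ωB97M-V/def2-TZVP//B3LYP-D3(BJ)/def2-SVP in the gas phase. The climb between them comes out as a barrier of 74.0 kcal/mol in electronic energy above the minimum at the reactant end of the path at ωB97M-V/def2-TZVP//B3LYP-D3(BJ)/def2-SVP in the gas phase. The blind forecast of 48.0 kcal/mol for the barrier in electronic energy above the minimum at the reactant end of the path at ωB97M-V/def2-TZVP//B3LYP-D3(BJ)/def2-SVP in the gas phase was 26.0 kcal/mol too low.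

Next, the bond that ties the nitroso group to C3, where the optimised structures have C3-N6 measuring 1.53 Å at the reactant end of the path and C3-N6 measuring 2.06 Å at the transition state. The forecast of 2.05 Å for C3-N6 was 0.01 Å too short, which counts as a hit.

The bond to the amino group on C8 shows C8-N4 measuring 1.45 Å at the reactant end of the path and C8-N4 measuring 2.00 Å at the transition state. The forecast of 1.98 Å for C8-N4 was 0.02 Å too short, which counts as a hit. Side by side at the saddle point, C8-N4 at the transition state, 2.00 Å, is shorter than C3-N6, 2.06 Å.

The new bond between the two nitrogens has N4-N6 measuring 1.78 Å at the transition state and N4-N6 measuring 1.31 Å at the product end of the path.

Then the motion along the path at the saddle point: N4-N6 makes up 11% of the stretching of the three forming and breaking bonds in the imaginary mode, C3-N6 makes up 17% of the stretching of the three forming and breaking bonds in the imaginary mode, and C8-N4 makes up 72% of the stretching of the three forming and breaking bonds in the imaginary mode.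

For how far each bond has come, bond orders are Wiberg bond orders in the IAO basis and charges are IAO charges, at B3LYP-D3(BJ)/def2-SVP. The saddle point has N4-N6 with a bond order of 0.72 at the transition state, C3-N6 with a bond order of 0.36 and C8-N4 with a bond order of 0.40. The carbon-carbon bond stands beside them as C3-C8 with a bond order of 1.28.

In terms of progress, N4-N6 has made 53% of its change in bond order; C3-N6 has made 59% of its change in bond order; C8-N4 has made 63% of its change in bond order. On average the three forming and breaking bonds stand at 58% of their change in bond order, with a synchronicity of 0.95 at the transition state.

The blind forecast that the transition state would be central holds: the transition state is central.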